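I begin with what the forecaster could see. It had the drawn structures, the list of bonds that change, and the question. It had no number from any calculation. I put myself in the same place and read the drawing.

The reactant is `N/[C:3](=[CH:7]\[CH3:1])[CH3:8]`. C3 carries the amino group and the methyl carbon C8. C3 is doubly bonded to C7, and C7 carries the methyl carbon C1. H8 sits on C8. H1 sits on C1. The products are `N[C:3]([CH:7]=[CH2:1])=[CH2:8]` and `[H][H]`.

Now the bookkeeping. C8-H8 breaks. C1-H1 breaks. H8-H1 forms. C3-C7 drops to a single bond. C8-C3 rises to a double bond, and C1-C7 rises to a double bond. I count the reacting atoms: H8, C8, C3, C7, C1, H1. At the saddle point they form a ring of six atoms.

Next, how the forecaster argued. The forecaster reasoned that two strong bonds from carbon to hydrogen would have to stretch a long distance before the new bond between the hydrogens could pay anything back. It also expected a cost for bringing the two methyl hydrogens into the right orientation. On both counts the barrier should be high. The forecaster thought the amino group would help a little through its lone pair, so that the barrier should sit slightly under that of a bare hydrocarbon. The forecaster judged the step to be strongly endothermic. From that it concluded that the transition state should look like the products and be late. C1-H1 was expected to be long there. H8-H1 was expected to be short, only a modest stretch beyond the bond in the hydrogen molecule.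

The saddle point and the energies are the RGD1 data set's: electronic energies at B3LYP-D3/TZVP in the gas phase, each side as the set optimised it, each molecule on its own. The set assigned the saddle point to this reaction with a trained classifier and reports no path followed from it at a DFT level. Bond orders (Wiberg, IAO basis) and IAO charges are ours, at B3LYP-D3(BJ)/def2-SVP on the set's geometries.

I take the geometry before anything else. For the new bond the optimised saddle point has H8-H1 at 1.06 Å at the transition state. On this distance, the forecast of 0.95 Å for H8-H1 is 0.11 Å shorter than the calculated value and counts as a hit.

Then the two breaking bonds. The calculation finds that C8-H8 at the transition state, 1.49 Å, is shorter than C1-H1, 1.56 Å. For the bond at C1: the blind forecast of 1.50 Å for C1-H1 at the transition state is 0.06 Å shorter than the calculated value and counts as a hit.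

Lengths are one measure. Bond orders are another, so I go to them. The hydrogen pair shows an H8-H1 bond order of 0.44. For the two breaking bonds, the bond order of C8-H8 at the transition state, 0.46, and that of C1-H1, 0.44, are about the same.

What about the carbon skeleton? I read a C8-C3 bond order of 1.33 at the transition state, a C3-C7 bond order of 1.30 and a C1-C7 bond order of 1.44.

Now how far each bond has come, as a share of its own change. H8-H1 has made 44% of its change in bond order. C8-H8 has made 52% of its change in bond order, and C1-H1 has made 54% of its change in bond order. C1-H1 and C8-H8 are about equally far along at the transition state. On average the three forming and breaking bonds stand at 50% of their change in bond order at the transition state. The six changes come with a synchronicity of 0.94 at the transition state.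

That brings me to the look of the saddle point. The blind forecast that the transition state would be late does not hold: this is a central transition state.

Energies remain. The calculation gives a reaction energy of 36.1 kcal/mol. For the way back there is a reverse barrier above the separate products that comes to 48.6 kcal/mol. The forward direction has a barrier above the reactant that comes to 84.7 kcal/mol. As to the height, the blind forecast of 62.0 kcal/mol for the barrier lies 22.7 kcal/mol under the calculated value.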